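In the sulfoxide `[CH3:9][CH2:7][S@:2](=[O:6])c1ccc(OC)cc1`, sulfur S2 bears three groups as drawn: oxygen O6 by a double bond, an ethyl group through its carbon C7, and a para-methoxyphenyl group through a ring carbon. The step as drawn is `COc1ccc([S@:2]([CH2:7][CH3:9])=[O:6])cc1>>[CH2:9]=[CH2:7].COc1ccc([S:2][OH:6])cc1`. The step drawn here, read from left to right, is a sulfoxide syn elimination. S2 is a stereocentre in the reactant, and its configuration is drawn explicitly. C7 is the methylene carbon of the ethyl group, bonded to S2 and to C9 and bearing two hydrogens. C9 is the terminal methyl carbon and bears three hydrogens, one of which is the named H9. O6 bears no hydrogen in the reactant and is bonded to S2 alone. The reacting atoms are linked in the order O6, S2, C7, C9, H9. The methoxy group stands para to the sulfur on the aryl ring, and the ring and its methoxy group are drawn unchanged on both sides of the arrow. No atom in the reactant or in either product carries a formal charge. One bond forms in this step, H9-O6. Two bonds break, H9-C9 and C7-S2. C9-C7 rises to a double bond. Two molecules result: ethene, `[CH2:9]=[CH2:7]`, with its two methylene ends joined by the new double bond, and the sulfenic acid `COc1ccc([S:2][OH:6])cc1`, in which S2 bears the aryl ring and a single bond to O6, and O6 bears the former H9. Geometries from B3LYP-D3(BJ)/def2-SVP; on them electronic energies in the gas phase, barriers from the reactant at its lowest located minimum. This step's barrier is 24.3 kcal/mol at B3LYP-D3(BJ)/def2-SVP and 36.4 kcal/mol at ωB97M-V/def2-TZVP: it moves by +12.1 kcal/mol. Its class, 62 steps computed alike, has a median of +12.1 kcal/mol for that change, with eight of ten from +10.2 kcal/mol to +13.9 kcal/mol: this step lies inside that span. What to allow for on a next step of this class computed alike: 1.9 kcal/mol around the barrier at B3LYP-D3(BJ)/def2-SVP with the class's median added, as in eight of ten or more of these steps. For this step the sum is 36.4 kcal/mol and the barrier at ωB97M-V/def2-TZVP 36.4 kcal/mol: 0.0 kcal/mol apart, within the allowance; without the median added the miss is 12.1 kcal/mol; this step is itself among the 62 steps counted.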